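`F/[CH:3]=[CH:5]/[CH:1]=[CH2:8].c1coc([CH:2]=[O:6])n1`

What does exchanging the fluoro group on C3 for the methylthio group do to the barrier and to the transition state of this ring closure?

The diene `F/[CH:3]=[CH:5]/[CH:1]=[CH2:8]` carries the fluoro group on C3, and the diene `CS/[CH:3]=[CH:5]/[CH:1]=[CH2:8]` carries the methylthio group on the same carbon. The aldehyde `c1coc([CH:2]=[O:6])n1` bears its oxazole ring on the carbonyl carbon C2. The two members run as `F/[CH:3]=[CH:5]/[CH:1]=[CH2:8].c1coc([CH:2]=[O:6])n1>>F[C@@H:3]1[CH:5]=[CH:1][CH2:8][C@@H:2](c2ncco2)[O:6]1` and `CS/[CH:3]=[CH:5]/[CH:1]=[CH2:8].c1coc([CH:2]=[O:6])n1>>CS[C@@H:3]1[CH:5]=[CH:1][CH2:8][C@@H:2](c2ncco2)[O:6]1`, and the path at issue is the exo one for both. The exchanged group therefore sits directly on an atom that gains a bond: C3-O6 forms at that carbon, and C8-C2 forms at the bare methylene end of the diene. In the drawn products C1-C5 rises to a double bond, C8-C1 drops to a single bond, C5-C3 drops to a single bond and C2-O6 drops to a single bond.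

The forecaster pictured the diene as the nucleophile and the aldehyde as the acceptor. It expected positive character to collect at C3. The forecaster reasoned that the sulfur lone pair would raise the highest occupied orbital of the diene and steady that positive character. The forecaster argued that fluorine would lower the occupied orbitals and destabilize positive charge at C3. It concluded that the methylthio member should have the lower barrier, and it guessed a size for the gap.

Here the level is ωB97M-V/def2-TZVP//B3LYP-D3(BJ)/def2-SVP in the gas phase, energies are told in electronic energy and a barrier is measured from the separated molecules, save where something else is named. The blind forecast that the methylthio member would have the lower barrier holds: the barrier in electronic energy above the separated molecules at ωB97M-V/def2-TZVP//B3LYP-D3(BJ)/def2-SVP in the gas phase for the methylthio member, 18.0 kcal/mol, is lower than that for the fluoro member, 20.5 kcal/mol. As for the size of the gap, the blind forecast of 4.0 kcal/mol for the gap by which the methylthio member would lie below the other, both barriers taken in electronic energy above the separated molecules at ωB97M-V/def2-TZVP//B3LYP-D3(BJ)/def2-SVP in the gas phase, came out 1.5 kcal/mol too large, which counts as a hit. Read from one member to the other, the barrier in electronic energy above the separated molecules at ωB97M-V/def2-TZVP//B3LYP-D3(BJ)/def2-SVP in the gas phase of the fluoro member lies 2.5 kcal/mol above that of the methylthio member.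

The transition states come next, beginning at the carbon that carries the exchanged group. The charges are IAO charges and the bond orders are of Wiberg's kind, in the IAO basis, at B3LYP-D3(BJ)/def2-SVP. At the carbon end of the new carbon-oxygen bond, the charge on C3 at the transition state of the fluoro member, 0.31 e, is more positive than that at the transition state of the methylthio member, -0.11 e. At its oxygen end, the charge on O6 at the transition state of the methylthio member, -0.46 e, is more negative than that at the transition state of the fluoro member, -0.43 e.

The other new bond, C8-C2, joins the methylene end of the diene to the carbonyl carbon. Turning to this bond and its two atoms, the two members are about the same in the mean share of their change in bond order that the two forming bonds have made, the charge on C8 and the charge on C2, all at the transition state.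

How evenly do the two new bonds form? The synchronicity at the transition state of the methylthio member, 0.82, is smaller than that at the transition state of the fluoro member, 0.92.

The step ends at the products `F[C@@H]1C=CC[C@@H](c2ncco2)O1` and `CS[C@@H]1C=CC[C@@H](c2ncco2)O1`, and for these the reaction energy in electronic energy between the separate, relaxed molecules of the two sides at ωB97M-V/def2-TZVP//B3LYP-D3(BJ)/def2-SVP in the gas phase for the fluoro member, -37.1 kcal/mol, is lower than that for the methylthio member, -31.1 kcal/mol.

Last, the method of the geometries has its own pair of barriers: the barrier in electronic energy above the separated molecules at B3LYP-D3(BJ)/def2-SVP in the gas phase for the methylthio member, 13.3 kcal/mol, is lower than that for the fluoro member, 15.9 kcal/mol.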